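Notes to self on the furan plus acrolein step, `C=C/C=C/[c:2]1o[cH:5][cH:7][cH:1]1.C=C[CH:8]=[O:9]>>C=C/C=C/[C@:2]12O[C@H:5]([CH:7]=[CH:1]1)[O:9][C@@H:8]2C=C`. Start with what is drawn. In `C=C/C=C/[c:2]1[cH:1][cH:7][cH:5]o1` the ring carbon C2 carries the butadienyl chain, while C5, on the other side of the ring oxygen, carries only a hydrogen. In `C=C[CH:8]=[O:9]` the carbonyl carbon C8 carries a vinyl group and O9 is the carbonyl oxygen. The new bonds C2-C8 and C5-O9 form. C8-O9 drops to a single bond. Inside the old furan, C1-C7 rises to a double bond, while C1-C2 and C5-C7 drop to single bonds. At the transition state the reacting atoms form a ring of six, endo. The product `C=C/C=C/[C@:2]12[CH:1]=[CH:7][C@H:5]([O:9][C@@H:8]1C=C)O2` has two oxygen atoms on C5.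

Before any number, the forecast. The forecaster reasoned that breaking up the furan pi system should cost energy. It thought that a carbonyl group with only a vinyl neighbour would be a reluctant partner. It also expected conjugation to be given up at both C8 and C2, so the climb should be hard. For the reaction energy, the forecaster argued that the gain from the two new sigma bonds would be largely cancelled by those same losses.

Convention for everything below: the level is ωB97M-V/def2-TZVP//B3LYP-D3(BJ)/def2-SVP in the gas phase and the energies are given in electronic energy, unless something else is named; a barrier is counted from the separated molecules. For this saddle point the calculation gives a barrier of 27.5 kcal/mol in electronic energy above the separated molecules at ωB97M-V/def2-TZVP//B3LYP-D3(BJ)/def2-SVP in the gas phase. On the height of the climb, the blind forecast of 30.0 kcal/mol for the barrier in electronic energy above the separated molecules at ωB97M-V/def2-TZVP//B3LYP-D3(BJ)/def2-SVP in the gas phase lies 2.5 kcal/mol over the calculated value. The two sides of the equation are separated by a reaction energy of 7.9 kcal/mol in electronic energy between the separate, relaxed molecules of the two sides at ωB97M-V/def2-TZVP//B3LYP-D3(BJ)/def2-SVP in the gas phase. The blind forecast of -4.0 kcal/mol for the reaction energy in electronic energy between the separate, relaxed molecules of the two sides at ωB97M-V/def2-TZVP//B3LYP-D3(BJ)/def2-SVP in the gas phase lies 11.9 kcal/mol under the calculated value.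

Now the zero of the count. The two partners can form a complex, and from there the same saddle point shows a barrier of 31.2 kcal/mol in electronic energy above the complex of the two partners at ωB97M-V/def2-TZVP//B3LYP-D3(BJ)/def2-SVP in the gas phase. At the geometry's own level, counted from the complex of the two partners the barrier in electronic energy at B3LYP-D3(BJ)/def2-SVP in the gas phase is 5.7 kcal/mol higher than counted from the separated molecules. One caution: in a basis of this size each partner borrows the other's basis functions once the two are close, which lowers the complex and the transition state by a few kcal/mol against the separated molecules (basis-set superposition).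

Next the level, same geometries throughout: the barrier in electronic energy above the separated molecules in the gas phase, always with the saddle point and the minima on both sides as optimised at B3LYP-D3(BJ)/def2-SVP, comes to 27.3 kcal/mol at B3LYP-D3(BJ)/def2-SVP, 34.8 kcal/mol at B3LYP/6-31G(d), 26.2 kcal/mol at B3LYP-D3(BJ)/6-31G(d), 30.8 kcal/mol at B3LYP-D3(BJ)/def2-TZVP and 27.5 kcal/mol at ωB97M-V/def2-TZVP. Written as shifts for quick reference, set against B3LYP-D3(BJ)/def2-SVP, B3LYP/6-31G(d)//B3LYP-D3(BJ)/def2-SVP raises the barrier, counted from the separated molecules, by 7.6 kcal/mol, both in electronic energy in the gas phase. Likewise, set against B3LYP-D3(BJ)/def2-SVP, B3LYP-D3(BJ)/def2-TZVP//B3LYP-D3(BJ)/def2-SVP raises the barrier, counted from the separated molecules, by 3.5 kcal/mol, both in electronic energy in the gas phase.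

Solvent models come at the end. For acetonitrile, going from the gas phase to the SMD (solvation model based on density) continuum model of acetonitrile at B3LYP-D3(BJ)/def2-SVP, in electronic energy, raises the barrier, counted from the separated molecules, by 1.5 kcal/mol. For toluene, going from the gas phase to the SMD (solvation model based on density) continuum model of toluene at B3LYP-D3(BJ)/def2-SVP, in electronic energy, raises the barrier, counted from the separated molecules, by 1.3 kcal/mol.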